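Which bonds have to be made and broken in `c1ccc([C:10]#[N+:4][N-:6][C:9]2=[C:7]([CH3:5])CCC2)cc1>>c1ccc(/[CH:10]=[N:4]/[N:6]=[C:9]2/CCC[C:7]2=[CH2:5])cc1`, and what does the calculation make of that step?

H5-C10 has to form and H5-C5 has to break, and H5 is the one atom that changes partner. As drawn, from left to right, this step is a [1,6] shift of hydrogen from a methyl group, cis to the dipole on the far carbon of the vinyl group, to the nitrile carbon of an N-vinyl nitrile imine, giving an azine. This shift is one of two rival steps of this nitrile imine, and this calculation does not show it to beat the other, ring closure to a 4H-pyrazole.

Take the left side of the arrow. The reactant is the nitrile imine, a neutral molecule that carries two formal charges, plus on N4 and minus on N6. C10 is triple-bonded to N4, and it bears a phenyl group and no hydrogen. The molecule holds one five-membered carbon ring with one double bond in it. That double bond is C7-C9, with C9 attached to N6 and C7 bearing the methyl group. The methyl carbon is C5, and H5 is one of its three hydrogens.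

On the right of the arrow stands the azine, with no formal charges. C10 bears the former H5 beside its phenyl group, and N4-C10, a triple bond in the reactant, is a double bond here. C9-N6 rises to a double bond, and C7-C9 drops to a single bond. C5-C7 rises to a double bond that stands outside the ring. C5 is a methylene end with two hydrogens.

The class is one in which one molecule becomes another; a reaction energy here is the product side's energy less the reactant side's, taken between the reactant and the product, each at its lowest located minimum; the geometries, the harmonic frequencies and the energies all come from one level, B3LYP-D3(BJ)/def2-SVP in the gas phase; the free energies refer to 298.15 K and to ideal gases at 1 atm each; by the entropy term is meant minus the temperature times the step's change of entropy: plus where entropy falls, minus where it rises. A correction of +2.2 kcal/mol leads from this step's reaction energy of -21.0 kcal/mol in electronic energy to -18.8 kcal/mol in free energy. The entropy term, taken alone, is +2.0 kcal/mol: the number of molecules does not change, so translation stays and most of rotation too; what is left of the correction, +0.2 kcal/mol, is zero-point energy and thermal enthalpy. For the 17,607 computed steps of whatever class in which one molecule becomes another, the largest with 26 non-hydrogen atoms, +0.1 kcal/mol is the median correction, and from -1.6 kcal/mol to +3.1 kcal/mol lie four in five; without a class to go by, the rule by the count of molecules gives the estimate: the electronic reaction energy itself, with a margin of 3.0 kcal/mol. The 99 steps counted for this class have their median correction at +1.4 kcal/mol, and four in five of the corrections lie between +0.6 kcal/mol and +2.5 kcal/mol; the step told here stands inside that range. Knowing the class sharpens the estimate: add 1.4 kcal/mol to the electronic reaction energy of a further step to reach the one in free energy, margin 1.1 kcal/mol, which is that range's greatest distance from the median and holds at least four in five of the counted corrections; such a margin covers the correction alone and says nothing of how accurate either reaction energy is; 1.1 kcal/mol on a median correction of 1.4 kcal/mol: more than half: what the class adds for a further step is the direction of the correction more than a number. This step by the count of molecules: -21.0 kcal/mol unchanged, against -18.8 kcal/mol from the calculation, a gap of 2.2 kcal/mol, inside the count's margin of 3.0 kcal/mol. By the class's median, -21.0 kcal/mol plus 1.4 kcal/mol, the estimate for this step is -19.6 kcal/mol: a gap of 0.8 kcal/mol to the computed -18.8 kcal/mol, inside the class's margin of 1.1 kcal/mol; the nearer estimate is the class's. On the same geometries the more reliable ωB97M-V/def2-TZVP gives this step an electronic reaction energy of -28.2 kcal/mol.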